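`C[N-:6][N+:8]#[C:2]c1ccc(F)cc1.C[C:3]#[C:7]Br>>C[n:6]1[n:8][c:2](-c2ccc(F)cc2)[c:7](Br)[c:3]1C`

`C[N-:6][N+:8]#[C:2]C(F)(F)F.C[C:3]#[C:7]Br>>C[n:6]1[n:8][c:2](C(F)(F)F)[c:7](Br)[c:3]1C`

The two reactions shown share their class: either one, taken from left to right as drawn, is a 1,3-dipolar cycloaddition of a nitrile imine to an alkyne.

The 4-fluorophenyl member carries a 4-fluorophenyl group on C2 where the trifluoromethyl member carries a trifluoromethyl group; this is the one change between the two reactions. On the left-hand side of each stand two molecules. One is the nitrile imine, a chain of C2, N8 and N6 with a triple bond C2-N8, a single bond N8-N6, a positive formal charge on N8, a negative one on N6 and a methyl group on N6. The other is the alkyne, the same molecule in both members, with a triple bond C7-C3, a bromine atom on C7 and a methyl group on C3. On the right-hand side stands one molecule, a pyrazole, whose five-membered ring runs N6, N8, C2, C7, C3. Two bonds are new there: C2-C7 forms and N6-C3 forms, and these close the ring. The triple bonds C2-N8 and C7-C3 are gone, both atom pairs now being joined by ring bonds, and N6 and N8 carry no formal charge. The varied group sits directly on C2, an atom whose bonds change, on both sides: on the left at the end of the nitrile imine chain, on the right on the ring between N8 and C7. In the 4-fluorophenyl member a ring carbon of the group is bonded to C2 and the fluorine stands at the opposite end of that six-membered ring; in the trifluoromethyl member the group's carbon is bonded to C2 and holds the three fluorines.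

Either member's reaction energy is a difference between the separate, relaxed molecules of the two sides: right-hand side less left-hand side; reactants and products keep the structures optimised at B3LYP-D3(BJ)/def2-SVP, where their harmonic frequencies are computed as well; lower means more negative or less positive, and a lower member is named only where the two differ by more than 1.0 kcal/mol; the reaction energies compared come from the single level B3LYP-D3(BJ)/def2-SVP, for the gas phase; each free energy is that of ideal gases at 1 atm and 298.15 K; where two molecules become one, the free motion of two is traded for vibration in one, and the entropy so lost puts the reaction energy in free energy above the electronic one. In electronic energy the 4-fluorophenyl member shows a reaction energy of -114.7 kcal/mol, the trifluoromethyl member one of -118.3 kcal/mol; the two differ by 3.6 kcal/mol, with the trifluoromethyl member the lower. Taken in free energy, the reaction energy is -95.3 kcal/mol in the 4-fluorophenyl member's case and -99.0 kcal/mol in the trifluoromethyl member's, so that the trifluoromethyl member lies 3.7 kcal/mol lower. The difference, the trifluoromethyl member's reaction energy less the 4-fluorophenyl member's, is what a formal exchange would cost or give: the trifluoromethyl member's reaction forwards together with the 4-fluorophenyl member's backwards. The shifts from electronic energy to free energy are +19.4 kcal/mol (the 4-fluorophenyl member) and +19.3 kcal/mol (the trifluoromethyl member): the difference goes from -3.6 kcal/mol to -3.7 kcal/mol, a change of 0.1 kcal/mol. For this class the count runs over 190 pairs, which draw on 199 reactions: 0.5 kcal/mol is the median size of a difference's change, 19.4 kcal/mol that of a reaction energy's shift; in eight pairs out of ten the change is 1.0 kcal/mol or less; 136 pairs can be ranked in electronic energy, and in free energy the ranking is unchanged in 130, reversed in 1 and lost, as too close, in 5; this pair was itself counted for the class. In the case of one more pair from this class, take the difference in free energy to be its value in electronic energy: within 1.0 kcal/mol of that value eight times out of ten; the ranking is kept in 130 of 136 ranked pairs; a difference changes by 0.5 kcal/mol in the median, a reaction energy on its own shifts by 19.4 kcal/mol: at least twice as much; the accuracy of the harmonic treatment is not what these counts test. This pair's own difference changes by 0.1 kcal/mol between the two settings, within the rule's 1.0 kcal/mol; the trifluoromethyl member stays the lower member, in electronic energy and in free energy.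

How often such an estimate holds was counted on some computed cases of the class; for further cases it may hold less often.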